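An alkyl group, a ring hydrogen and a carbonyl group sit beside the moving bond in compound P, `c1c2c(cc(Cl)c1OC)[c:10](=[O:4])[c:6](-[c:2]1[cH:7]ccc[c:1]1[CH2:3]C)[c:8]([CH3:9])[nH]2`, and in compound Q, `Clc1[c:14]([CH3:15])[c:20]([cH:19]cc1)-[n:16]1[c:18]2[n:11]cccc2c(O)c([c:12]1=[O:17])CCCC`. In each drawing a benzene ring hangs by a single bond on a fused system of rings, and the carbonyl group belongs to the fused ring that carries this bond. Behind both energies and geometries stands OrbMol v2 (a neural network potential). The fused system of compound P is a quinolone, whose ring nitrogen bears a hydrogen and is bonded to C8, and whose outer ring carries a methoxy group beside a chlorine. The fused system of compound Q is a naphthyridinone, with a butyl chain on the carbon bonded to C12 and a hydroxyl group on the next carbon. The moving parts differ in their atoms: C2-C6 links carbon to carbon, whereas N16-C20 links a ring nitrogen to carbon, and compound Q holds another ring nitrogen, N11, bonded to C18. The benzene ring of compound P carries an ethyl group, and that of compound Q carries a methyl group with a chlorine on the adjacent carbon. Each shows the passage of two linked aromatic rings through a common plane. Such a turn brings the neighbours of the axis face to face, and the drawing tells which pairs meet.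

Next to the axis of compound P, C1 bears a methylene carbon, C7 bears a hydrogen, C8 bears a methyl group and C10 bears a carbonyl oxygen. Which atoms come face to face? At the transition state C1 of compound P faces C10 and C7 faces C8. How far do the rings turn? The angle between the two ring planes of compound P is about 75° before the turn, 5° at the transition state and about 75° after the turn. What does each edge bring together? Where C1 of compound P passes C10, the nearest approach is H3···O4 at 2.00 Å. Where C7 of compound P passes C8, the nearest approach is H7···H9 at 2.03 Å. The potential aims to copy ωB97M-V with def2-TZVPD. Before the turn the angle C1-C2-C6 of compound P is 121°, at the saddle point 127°, after the turn 122°. Before the turn C2-C6 of compound P is 1.49 Å, at the transition state 1.50 Å, after the turn 1.49 Å. Barriers start from the first minimum, in gas-phase electronic energy. The turn about C2-C6 costs a 25.8 kcal/mol barrier for compound P. A single starting conformer stands behind each barrier. The end of compound P lies at 0.2 kcal/mol against the start, which counts as level.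

Compound Q follows the same plan, with the nitrogen of the axis held inside the fused system. Of the four atoms beside the axis of compound Q, C12 bears a carbonyl oxygen, C18 belongs to a fused ring, C19 bears a hydrogen and C14 bears a methyl group. In the flat form of compound Q C18 lines up with C19, and C12 with C14. The twist about N16-C20 of compound Q goes from about 75° before the turn to 14° at the saddle and to about 85° after the turn. The dihedral angle C18-N16-C20-C14 of compound Q is 169° at the transition state. At the saddle point, where C18 of compound Q meets C19, N11···H19 is down to 2.23 Å. Where C12 of compound Q passes C14, O17···H15 closes to 2.26 Å at the saddle. N16-C20 of compound Q reads 1.45 Å in the transition state, against 1.44 Å before the turn and 1.44 Å after the turn. The angle C18-N16-C20 of compound Q is 120° before the turn, 121° in the transition structure and 120° after the turn. The turn about N16-C20 involves a climb of 30.9 kcal/mol to the saddle point for compound Q. The end minus the start of compound Q is 0.3 kcal/mol, too little to call one the lower. Each molecule has a single computed transition state here, and more may exist. Every ring stays whole along the way, and the methoxy group and chlorine of compound P, like the butyl chain and hydroxyl group of compound Q, remain on their carbons throughout. Compound Q has the higher barrier, 5.1 kcal/mol above that of compound P. The chlorine on the benzene ring of compound Q stands on the carbon bonded to C14, and the ethyl group of compound P stands on C1. These are different molecules, so a gap in barrier need not come from the axis alone.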